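`C[C:7]#[N+:9][CH-:1][C:5](Cc1ccccc1)=[CH2:6]`

One bond has to be made, C7-C6, and no bond has to be broken outright in the reaction `C[C:7]#[N+:9][CH-:1][C:5](Cc1ccccc1)=[CH2:6]>>C[C:7]1=[N:9][CH:1]=[C:5](Cc2ccccc2)[CH2:6]1`. The step drawn here, read from left to right, is a 1,5-electrocyclisation of a C-vinyl nitrile ylide. The reactant is an open chain of five reacting atoms, running C7, N9, C1, C5, C6. At one end stands C7, which carries a methyl group and is tied to N9 by a triple bond. N9 bears the formal positive charge and is singly bonded to C1. C1 carries one hydrogen and the formal negative charge, and it is singly bonded to C5. C5 carries the benzyl group, and a double bond joins it to C6, the terminal methylene carbon with its two hydrogens. The phenyl ring of the benzyl group is separated from C5 by a methylene carbon, and neither of these two groups of atoms takes part in any drawn bond change. The two ends of the chain, C7 and C6, share no bond in the reactant. The new bond C7-C6 joins them. As drawn, three further bonds change in the same step. C7-N9 drops from a triple to a double bond. C1-C5 rises to a double bond. C5-C6 drops to a single bond. Reactant and product contain the same atoms, so one molecule simply becomes its isomer, and no hydrogen changes its place. The product `C[C:7]1=[N:9][CH:1]=[C:5](Cc2ccccc2)[CH2:6]1` carries no formal charges and holds a new five-membered ring of four carbons and one nitrogen, in which the methylene carbon C6 now bridges C5 and C7. Counted from the reactant at its lowest located minimum; in this class one molecule passes through the saddle point; all at B3LYP-D3(BJ)/def2-SVP, geometries and harmonic frequencies too, as an ideal gas at 298.15 K and 1 atm. Added here are the changes in zero-point energy and thermal enthalpy and the entropy term, which is minus the temperature times the change in entropy. This reaction's barrier: 14.4 kcal/mol in electronic energy, 14.4 kcal/mol in free energy; the correction is 0.0 kcal/mol. Four in five of 66 counted reactions of the class show a correction from -0.2 kcal/mol to +1.0 kcal/mol, median +0.7 kcal/mol; here it lies inside that range. Among these reactions a correction of +0.7 kcal/mol brought the electronic barrier to the one in free energy, within a margin of 0.9 kcal/mol, in at least four cases in five. For this reaction the sum is 15.1 kcal/mol, the computed barrier 14.4 kcal/mol: a gap of 0.7 kcal/mol, inside the margin.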